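Note to self, start with the groups at the reacting atoms, straight off the drawing: `C[C:1](=[S:7])[O:9][c:2]1ccc(-c2c(F)c(F)c(F)c(F)c2F)cc1>>C[C:1]([S:7][c:2]1ccc(-c2c(F)c(F)c(F)c(F)c2F)cc1)=[O:9]`. The step drawn here, read from left to right, is a 1,3 shift of an aryl group from oxygen to sulfur in O-aryl thiono compounds. On the left stands `C[C:1](=[S:7])[O:9][c:2]1ccc(-c2c(F)c(F)c(F)c(F)c2F)cc1`, an ester of thioacetic acid in which sulfur, not oxygen, holds the double bond to the acid carbon. That carbon is C1, and it carries three partners: a methyl group, S7 by a double bond and O9 by a single bond. O9 has one further partner, C2, a carbon of a benzene ring. The two ring neighbours of C2 are each a carbon with one hydrogen, and C2 has no substituent of its own beyond the oxygen. The ring carbon opposite C2 carries a pentafluorophenyl group, a second six-membered ring with fluorine on all five free positions. On the right stands `C[C:1](=[O:9])[S:7][c:2]1ccc(-c2c(F)c(F)c(F)c(F)c2F)cc1`, the thiol ester of the same acid, with the same two-ring aryl group now on sulfur. Here C1 carries the methyl group, O9 by a double bond and S7 by a single bond, and S7 has C2 as its further partner. On the left S7 is the terminal atom, bonded to C1 alone; on the right O9 is the terminal atom, bonded to C1 alone. One bond is new on the product side, C2-S7, and one is gone, C2-O9: C2 passes from O9 to S7. In the same step O9-C1 rises to a double bond and C1-S7 drops to a single bond. All energies are electronic energies in the gas phase; each reaction energy is taken between the reactant and the product, each at its lowest located minimum; both levels are run on one set of geometries, from B3LYP-D3(BJ)/def2-SVP. From M06-2X/def2-TZVP to ωB97M-V/def2-TZVP this step's reaction energy goes from -10.9 kcal/mol to -12.0 kcal/mol: a shift of -1.1 kcal/mol. For this class (253 counted steps), shifts run from -1.5 kcal/mol to -1.1 kcal/mol in eight cases of ten, with a median of -1.2 kcal/mol; this step, one of those counted, lies at the upper end of that span. On a further step of the class, the reaction energy at ωB97M-V/def2-TZVP is estimated as the one at M06-2X/def2-TZVP less 1.2 kcal/mol, allowing 0.3 kcal/mol (how far that span reaches from its median); it is the shift's spread that the margin measures: how near either level comes to the true value is another matter. Applied to this step, the rule turns -10.9 kcal/mol into -12.1 kcal/mol (less 1.2 kcal/mol); the value computed at ωB97M-V/def2-TZVP is -12.0 kcal/mol, a gap of 0.1 kcal/mol, inside the margin; the rule aside, 1.1 kcal/mol separates the value at M06-2X/def2-TZVP from the value at ωB97M-V/def2-TZVP.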